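A: On seeing `c1sccc1[C:3](=O)/[CH:4]=[CH:8]/c1cn(nc1-c1ccncc1)-c1ccccc1.OCC[S-:2]>>c1(c([C@@H:8]([S:2]CCO)/[CH:4]=[C:3](/[O-])c2cscc2)cn(n1)-c1ccccc1)-c1ccncc1`, the forecaster thought of a soft sulfur anion whose charge should move onto the carbonyl oxygen. As drawn, the step is a conjugate addition of a thiolate to an unsaturated carbonyl compound.

B: What is drawn around the reacting atoms?

A: C8 carries the pyrazole ring, and C3 carries the carbonyl oxygen and the thiophene ring. In the product C8-S2 is a new bond, C3-C4 is drawn as a double bond, and C4-C8 and the bond from C3 to oxygen as single bonds.

B: What did the forecaster have to go on?

A: The forecaster was shown the drawings, the changing bonds, the method and the questions, but no number.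

B: What did it make of the gas phase?

A: The forecaster reasoned that nothing would have to be stripped from the sulfur anion in the gas phase, so the intrinsic barrier should be small.

B: And against that?

A: The forecaster argued that the sulfur anion would be held beside the substrate by contacts to polarised carbon-hydrogen bonds. It thought that the anion's own hydroxyl group would stabilise the charge on sulfur as well. It reasoned that part of this stabilisation must be given up on the climb to the transition state.

B: And the rings?

A: The forecaster judged that the pyrazole ring should donate into the carbonyl system and lower the electrophilicity of C8. It expected the lost conjugation to raise the barrier a little. It reasoned that the pyridine ring and the phenyl group should help spread the charge, and that the thiophene-bearing carbonyl should accept it well.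

B: What about the new bond at the saddle point?

A: The forecaster pictured a large sulfur with polarisable bonds to carbon, and it expected a long bond there.

B: Now the calculation. What stands behind its numbers?

A: Structures and energies come from a neural network potential, OrbMol v2. The potential was trained to match ωB97M-V/def2-TZVPD. Energies and geometries both include a correction from a small network trained on related steps at the potential's target DFT level. The scale is gas-phase electronic energy, from the two partners' complex.

B: How high is the climb?

A: The calculation yields a barrier that comes to 2.2 kcal/mol. The blind guess of 7.0 kcal/mol for the barrier proved 4.8 kcal/mol too high. The barrier is counted from a single conformer and arrangement of the partners, and a lower one may exist.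

B: And the energy of the whole step?

A: Next comes an energy change of -0.6 kcal/mol between the two end minima.

B: Where does the charge sit at the transition state?

A: Wiberg bond orders and charges were computed with GFN2-xTB. The substrate has taken up electron density at the saddle point, and the hydroxyethanethiolate has given up electron density at the saddle point.

B: How far have the bonds changed?

A: The saddle point shows a C8-S2 bond order of 0.38 at the saddle, a C4-C8 bond order of 1.46 and a C3-C4 bond order of 1.23.

B: And the length of the new bond?

A: The optimised structures have a C8-S2 length of 1.92 Å at the product end and C8-S2 measuring 2.38 Å at the transition state. The guess of 2.45 Å for C8-S2 came out 0.07 Å too long. Not drawn is a hydrogen bond at all three points, from a hydroxyl hydrogen to S2. One barrier of the step, forward or back, is near the method's error. The saddle point lies below the separated partners.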